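On the left of `C[B:1](C)[C@H:8]1[CH:5]=[CH:2][CH:3]=[C:9]1CC#N>>C[B:1](C)[C@@H:5]1[CH:8]=[C:9](CC#N)[CH:3]=[CH:2]1`, a dimethylboryl group and one hydrogen sit on C8, the one saturated carbon of a five-membered ring of carbons. On one side of C8 stands C9, which carries a cyanomethyl group and no hydrogen; on the other side stands C5, which carries one hydrogen. As drawn, from left to right, this step is a [1,5]-sigmatropic shift of a boryl group around a cyclopentadiene ring. Boron in the reactant is neutral as drawn and bears three groups: two methyl groups and C8. C8 carries four different groups, namely boron, hydrogen, C5 and C9, and is a stereocentre as drawn. The two double bonds of the ring are C5-C2 and C3-C9, joined through the single bond C2-C3, and C2 and C3 each bear one hydrogen. The cyano group is joined to C9 through a methylene carbon and takes part in none of the bond changes. Boron moves from C8 to C5: B1-C8 breaks and B1-C5 forms. Four ring bonds change their order in the same step. C5-C2 drops to a single bond, and C3-C9 drops to a single bond. C8-C9 rises to a double bond, and C2-C3 rises to a double bond. New in the product is boron on C5, which is now the saturated ring carbon and the stereocentre, and bears one hydrogen as well. C8 is now a double-bond carbon with one hydrogen, and it stands between the boron-bearing carbon and the carbon bearing the cyanomethyl group, which were neighbours in the reactant. The geometries come from B3LYP-D3(BJ)/def2-SVP; the barriers, electronic energies in the gas phase, count from the reactant at its lowest located minimum. The barrier of this step: 5.6 kcal/mol at B3LYP-D3(BJ)/def2-SVP; 5.1 kcal/mol at ωB97M-V/def2-TZVP; the move, -0.5 kcal/mol. For that change the class's median is -1.2 kcal/mol over 44 steps computed alike; eight of ten lie between -2.3 kcal/mol and -0.5 kcal/mol; this step lies at the upper edge of that span. What to allow for on a next step of this class computed alike: 1.1 kcal/mol around the barrier at B3LYP-D3(BJ)/def2-SVP with the class's median added, as in eight of ten or more of these steps. On this step itself 5.6 kcal/mol with the median added gives 4.4 kcal/mol, 0.7 kcal/mol from the 5.1 kcal/mol at ωB97M-V/def2-TZVP: within that allowance; with nothing added the two barriers lie 0.5 kcal/mol apart; this step is itself among the 44 steps counted.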